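`COC(=O)[N:3]=[N+:7]=[N-:4].C[CH:5]=[CH2:6]>>COC(=O)[N:3]1[N:7]=[N:4][C@H:5](C)[CH2:6]1`

`COC(=O)[N:3]=[N+:7]=[N-:4].O=C(C(F)(F)F)[CH:5]=[CH2:6]>>COC(=O)[N:3]1[N:7]=[N:4][C@H:5](C(=O)C(F)(F)F)[CH2:6]1`

Taken from left to right as drawn, each of the two reactions is a 1,3-dipolar cycloaddition of an azide to an alkene.

The single change between the two structures lies on C5: the methyl member carries a methyl group there, the trifluoroacetyl member a trifluoroacetyl group. On the left-hand side of each reaction stand two molecules. One is the azide, identical in both members, with a methoxycarbonyl group on N3, the chain N3, N7, N4, a formal positive charge on N7 and a formal negative charge on N4. The other is an alkene with the double bond C6-C5, in which C6 is a methylene end and C5 bears one hydrogen and the varied group. On the right-hand side of each reaction stands one molecule, built around a ring of five atoms: N3, N7, N4, C5 and C6. This ring has two bonds that the left-hand side lacks, N3-C6 and N4-C5. N3-N7 drops to a single bond, and C6-C5 drops to a single bond. The formal charges of the azide are gone on the right-hand side. The varied group stands directly on C5, an atom whose bonds change, on both sides of each reaction. In the methyl member, C5 is bonded to the methyl carbon. In the trifluoroacetyl member, C5 is bonded to the carbonyl carbon, and the carbonyl oxygen and the trifluoromethyl group lie further off, one atom removed from C5.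

Both reaction energies are defined alike: the difference between the separate, relaxed molecules of the two sides, with the left-hand side subtracted; the reaction energies compared are electronic ones, for the gas phase; reactants and products keep the structures optimised at B3LYP-D3(BJ)/def2-SVP, at whichever level their energy is computed; lower means further towards the negative; at 1.0 kcal/mol or less apart, two reaction energies are too close to call.

For the reaction energy at B3LYP/def2-SVP the calculation returns -25.0 kcal/mol for the methyl member and -19.3 kcal/mol for the trifluoroacetyl member; the difference comes to 5.7 kcal/mol, and the lower value belongs to the methyl member.

Taken at B3LYP-D3(BJ)/def2-SVP, the reaction energy is -30.3 kcal/mol in the methyl member's case and -25.1 kcal/mol in the trifluoroacetyl member's: the methyl member is lower in reaction energy by 5.2 kcal/mol.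

On paper, the trifluoroacetyl member's reaction forwards and the methyl member's backwards add up to an exchange, whose energy is the trifluoroacetyl member's reaction energy less the methyl member's.

The step from B3LYP/def2-SVP to B3LYP-D3(BJ)/def2-SVP changes the reaction energy of the methyl member by -5.3 kcal/mol and that of the trifluoroacetyl member by -5.8 kcal/mol; the difference was +5.7 kcal/mol and becomes +5.2 kcal/mol: a change of 0.5 kcal/mol.

For 837 counted pairs from 758 reactions of the class, this change of level shifts a reaction energy by 7.1 kcal/mol and the difference within a pair by 0.6 kcal/mol, median sizes; in eight pairs out of ten the difference changes by at most 1.2 kcal/mol; a lower member is named at B3LYP/def2-SVP in 578 pairs; at B3LYP-D3(BJ)/def2-SVP that member stays lower in 501, gives way in none, and the call is too close in 77; this pair was itself counted for the class.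

For one more pair from the class, estimate the difference at B3LYP-D3(BJ)/def2-SVP by the one at B3LYP/def2-SVP; eight times out of ten the two lie within 1.2 kcal/mol; in 501 of the 578 ranked pairs the lower member stays the same; for a single reaction energy the median shift is 7.1 kcal/mol: at least twice a difference's 0.6 kcal/mol; agreement between the two settings is counted; the accuracy of either level is a separate matter.

Held against that rule, this pair's difference changes by 0.5 kcal/mol, within the rule's 1.2 kcal/mol; and the methyl member keeps the lower reaction energy from B3LYP/def2-SVP to B3LYP-D3(BJ)/def2-SVP.

How often such an estimate holds was counted on some computed cases of the class; for further cases it may hold less often.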